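`C/[N:4]=[N+:5](\C)[N-:3]c1cccc(Cl)c1.Cl[C:1]#[CH:2]`

Start with the ring of five atoms in which the bonds change: N3, N5 and N4 come from one molecule, C1 and C2 from the other. Here is the reaction as drawn for one of our two cases, and I want you to trace those five atoms through it: `C/[N:4]=[N+:5](\C)[N-:3]c1cccc(Cl)c1.Cl[C:1]#[CH:2]>>C[N:4]1[N:5](C)[N:3](c2cccc(Cl)c2)[CH:2]=[C:1]1Cl`. What do you see? Two bonds form, N4-C1 and N3-C2, and the ring closes. N4-N5 drops to a single bond, and C1-C2 drops from a triple to a double bond.

That case carries a 3-chlorophenyl group on N3. The other case has a trifluoroacetyl group there, in `C/[N:4]=[N+:5](\C)[N-:3]C(=O)C(F)(F)F`, and nothing else differs. Where does the change sit? Directly on N3, an atom that gains a bond in this step. You now have three questions. What happens to the barrier? How do the two forming bonds stand at each transition state? What happens to the charges on the reacting atoms?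

For the energies in this case, barriers are counted from the separated molecules; unless something else is named they are given in electronic energy, in the gas phase, at ωB97M-V/def2-TZVP//B3LYP-D3(BJ)/def2-SVP. Put the two members side by side, and from the trifluoroacetyl member to the 3-chlorophenyl member the barrier in electronic energy above the separated molecules at ωB97M-V/def2-TZVP//B3LYP-D3(BJ)/def2-SVP in the gas phase goes up by 2.8 kcal/mol, from 12.5 kcal/mol to 15.3 kcal/mol.

Now look at each transition state in turn. By bond order is meant the Wiberg bond order in the IAO basis, by charge the IAO charge, at B3LYP-D3(BJ)/def2-SVP. The group stands on N3. The next bond to ask about is N3-C2, then its partner N4-C1. How far has each come with the trifluoroacetyl group in place? At the transition state of the trifluoroacetyl member, N3-C2 and N4-C1 are about equally far along. And with the 3-chlorophenyl group on N3? At the transition state of the 3-chlorophenyl member, N4-C1 and N3-C2 are about equally far along. How evenly do the bonds change across the ring? The calculation finds a synchronicity of 0.99 at the transition state of the trifluoroacetyl member and a synchronicity of 0.94 at the transition state of the 3-chlorophenyl member. Where do the two saddle points stand on the path? The transition state is early in both members. Line up the pair once more, and the two members are about the same in the mean share of their change in bond order that the two forming bonds have made, the charge on N3 and the charge on C1, all at the transition state.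

Where, then, do the two part? Go to the atoms at the ends of the new bonds. At N4, the charge on N4 at the transition state of the 3-chlorophenyl member, -0.22 e, is more negative than that at the transition state of the trifluoroacetyl member, -0.19 e. At C2, the atom joined to N3 in the product, the charge on C2 at the transition state of the trifluoroacetyl member, -0.19 e, is more positive than that at the transition state of the 3-chlorophenyl member, -0.24 e.

What about the end of the step, with the ring closed? In the calculation, the reaction energy in electronic energy between the separate, relaxed molecules of the two sides at ωB97M-V/def2-TZVP//B3LYP-D3(BJ)/def2-SVP in the gas phase for the 3-chlorophenyl member, -62.8 kcal/mol, is higher than that for the trifluoroacetyl member, -66.9 kcal/mol. For comparison, the barrier in electronic energy above the separated molecules at B3LYP-D3(BJ)/def2-SVP in the gas phase for the trifluoroacetyl member, 6.3 kcal/mol, is lower than that for the 3-chlorophenyl member, 11.5 kcal/mol.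

Does the charge on C2 go along with the barrier in this pair?

In this pair the lower barrier in electronic energy above the separated molecules at ωB97M-V/def2-TZVP//B3LYP-D3(BJ)/def2-SVP in the gas phase goes with the less negative charge on C2 at the transition state.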